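`C(C(Nc1n[c:6]([c:9](-[c:2]2[cH:7]cc(OCC)c[c:4]2[Cl:1])[n:3]c1OC)[CH3:8])CC)C`

A pyrazine ring joined to a benzene ring through the single bond C9-C2 forms the core of case A, `C(C(Nc1n[c:6]([c:9](-[c:2]2[cH:7]cc(OCC)c[c:4]2[Cl:1])[n:3]c1OC)[CH3:8])CC)C`. The pyrazine ring also carries a methoxy group and an amino nitrogen bearing a branched pentyl chain, and the benzene ring carries an ethoxy group opposite the axis. Case B, `c1[c:10]([c:13]([cH:11]cc1Cl)-[c:14]1[n:17]c2sc(Cc3ccc(Cl)cc3)nn2[c:15]1[Br:16])[Cl:12]`, is built differently: an imidazole ring is fused to a thiadiazole ring, and the imidazole carbon C14 is bonded to C13 of a benzene ring. The thiadiazole ring carries a benzyl group with a chlorine opposite its methylene, and the benzene ring bonded at C13 carries a further chlorine opposite the axis. Behind the structures and energies stands OrbMol v2 (a neural network potential). The two axes share a plan: a single bond between aromatic rings, with a ring nitrogen on the heterocyclic side and a chlorine on the benzene side. They part at the remaining heterocyclic neighbour, a methyl-bearing carbon of a pyrazine in case A and a bromine-bearing carbon of an imidazole in case B. The step, each time, is a biaryl-type turn through the plane. Which of the two needs the greater energy for that passage?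

Case A comes first. Next to the axis of case A, C6 bears a methyl group, N3 is bare, C4 bears a chlorine and C7 bears a hydrogen. Going through the plane brings C6 of case A past C7 and N3 past C4. In the form it leaves the twist of one ring against the other of case A is about 65°, at the transition state 0°, in the form it reaches about 65°. The scale is gas-phase electronic energy, from the starting form. The path through the plane crosses a barrier of 11.4 kcal/mol for case A. One starting conformer of each molecule was followed. The contacts at the saddle sit on opposite edges of the axis. Where C6 of case A passes C7, the nearest approach is H8···H7 at 1.95 Å. Where N3 of case A passes C4, N3···Cl1 closes to 2.84 Å in the transition structure. The bond about which the rings turn is followed as well. At the saddle point C9-C2 of case A comes to 1.50 Å; it is 1.48 Å in the form it leaves and 1.49 Å in the form it reaches. End minus start of case A is 0.0 kcal/mol, too little to call one the lower. The potential was built to copy ωB97M-V in def2-TZVPD.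

Case B follows the same sequence of readings. Next to the axis of case B, C15 bears a bromine, N17 is bare, C10 bears a chlorine and C11 bears a hydrogen. Going through the plane brings C15 of case B past C11 and N17 past C10. The angle between the two ring planes of case B reads 0° at the saddle point, against about 60° in the form it leaves and about 60° in the form it reaches. Its path crosses a saddle point 5.8 kcal/mol above the start for case B. Its saddle geometry again places a contact on each edge. On the edge where C15 of case B faces C11, the closest contact at the saddle point is Br16···H11 at 2.51 Å. Where N17 of case B passes C10, N17···Cl12 closes to 2.88 Å in the transition state. C14-C13 of case B goes from 1.47 Å in the form it leaves to 1.48 Å at the saddle point and to 1.47 Å in the form it reaches. End minus start of case B comes to 0.2 kcal/mol, and the two count as level. Each molecule has a single located saddle point here, and more may exist. The answer to the question comes from setting the saddles side by side. From case B to case A the barrier goes up by 5.6 kcal/mol. The torsion C6-C9-C2-C4 of case A measures 180° at the saddle, and the torsion angle C15-C14-C13-C10 of case B measures 180° in the transition state. The molecules differ in more than the groups next to the axis.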